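`C/[CH:6]=[CH:9]/[CH2:5][CH2:7]/[CH:3]=[CH:2]/Cl`

The ring of six reacting atoms at the saddle point, a boat, runs C6, C9, C5, C7, C3, C2 in this reaction: `C/[CH:6]=[CH:9]/[CH2:5][CH2:7]/[CH:3]=[CH:2]/Cl>>C[C@H:6]([CH:9]=[CH2:5])[C@@H:2](Cl)[CH:3]=[CH2:7]`. The step drawn here, read from left to right, is a Cope rearrangement. What do you have on the left? An open chain with two carbon-carbon double bonds, C6-C9 and C3-C2, linked through the two methylene carbons C5 and C7. What sits at the ends of that chain? You find a methyl group on C6 and a chlorine atom on C2. Which bonds change? C5-C7 breaks and C6-C2 forms. C6-C9 and C3-C2 each drop to a single bond, and C9-C5 and C7-C3 each rise to a double bond. What is new in the product? C6, with its methyl group, is now bonded to C2, with its chlorine atom, and each of the two bears a vinyl group. One level throughout, B3LYP-D3(BJ)/def2-SVP, gas phase, geometries and harmonic frequencies included; in this class one molecule passes through the saddle point; each barrier is taken from the reactant at its lowest located minimum. The energy that vibrations keep at absolute zero, the zero-point energy, differs between starting point and saddle point: that difference is added to the electronic barrier. A correction of -1.6 kcal/mol leads from this step's barrier of 40.8 kcal/mol in electronic energy to 39.2 kcal/mol with zero-point energy. In the 506 steps counted for this class the median correction is -1.1 kcal/mol, four in five from -1.5 kcal/mol to -0.5 kcal/mol; this step's correction lies under that range. An estimate for a further step of the class: its electronic barrier with 1.1 kcal/mol taken off, give or take 0.6 kcal/mol; at least four counted steps in five bear that out. Here: 40.8 kcal/mol less 1.1 kcal/mol leaves 39.7 kcal/mol, against 39.2 kcal/mol computed: 0.5 kcal/mol apart, inside the margin; the margin is the longer of that range's two sides from the median, so a step beyond the end nearer the median can still lie inside it. With the geometries unchanged, a better level, ωB97M-V/def2-TZVP, gives this step an electronic barrier of 48.8 kcal/mol.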